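Start where nothing has changed yet, with two separate molecules. One is `N#C[C:2]#[N+:7][O-:4]`: a cyano group sits on C2, C2 is drawn with a triple bond to N7, N7 carries the formal positive charge, and O4 carries the negative one. The other is `O=C1C=C(Br)C(=O)[CH:6]=[CH:5]1`, a six-membered ring with two carbonyl groups, a bromine on one of its two ring double bonds, and two hydrogen-bearing carbons, C5 and C6, on the other. The product is `N#C[C:2]1=[N:7][O:4][C@H:6]2C(=O)C(Br)=CC(=O)[C@@H:5]12`.

What has to happen between these drawings? C2-C5 forms and O4-C6 forms. C2-N7 drops to a double bond, and C5-C6 drops to a single bond. The atoms C2, N7, O4, C6 and C5 make up a ring of five atoms at the transition state, and the same five atoms stay joined as a new ring in the product, sharing C5 and C6 with the old one.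

A sceptic takes none of the rest from the drawings. How long are the two new bonds at a given place on the path, and what does that place cost in energy? Where does the transition state lie? How high is it? Does the path hold a resting place between the two closures?

Before any figure can be read, its meaning has to be fixed. For the energies: unless something else is named, an energy here is an electronic energy at B3LYP-D3(BJ)/def2-SVP in the gas phase, and a barrier is counted from the complex of the two partners. For the bonds: the bond orders are of Wiberg's kind, in the IAO basis.

Now walk forward and look at the two gaps, from C2 to C5 and from O4 to C6. In the calculation, 24% into the stretch of the path in which the bonds change, the electronic energy at B3LYP-D3(BJ)/def2-SVP in the gas phase stands at 13.6 kcal/mol above the complex of the two partners; C2-C5 is 2.29 Å long (bond order 0.19), O4-C6 is 2.39 Å long (0.14).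

Is the top of the climb close to this place? According to the computed path, the transition state comes at 34% of the stretch of the path in which the bonds change. What does that position mean when held against the bond changes? Judged by how far the bond changes have come, the transition state is early.

How high is that top? The optimised saddle point gives a 14.6 kcal/mol barrier in electronic energy above the complex of the two partners at B3LYP-D3(BJ)/def2-SVP in the gas phase. Does a second method on the same geometry tell of another height? It returns a 16.4 kcal/mol barrier in electronic energy above the complex of the two partners at ωB97M-V/def2-TZVP//B3LYP-D3(BJ)/def2-SVP in the gas phase.

What is to be known about each new bond taken by itself? For the carbon-carbon closure, C2-C5 reaches half of its change at 46% of the stretch of the path in which the bonds change. For the oxygen-carbon closure, O4-C6 reaches half of its change at 58% of that stretch.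

Does the system pause anywhere on the way? The path has a single stage.

One more look is needed, beyond the saddle point and toward the product, again at the same two distances and at the energy that goes with them. There, 76% into the stretch of the path in which the bonds change, the electronic energy at B3LYP-D3(BJ)/def2-SVP in the gas phase stands at 5.9 kcal/mol below the complex of the two partners; C2-C5 is 1.65 Å long (bond order 0.85), O4-C6 is 1.93 Å long (0.61).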